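`O=[S@:5]1[CH2:8][CH:9]=[CH:1][C@@H:2](c2ccccc2F)[O:3]1`

The bonds that have to break, C8-S5 and C2-O3, stand out in the labelled reaction `O=[S@:5]1[CH2:8][CH:9]=[CH:1][C@@H:2](c2ccccc2F)[O:3]1>>O=[S:5]=[O:3].Fc1ccccc1/[CH:2]=[CH:1]\[CH:9]=[CH2:8]`. The step drawn here, read from left to right, is a retro-hetero-Diels-Alder loss of sulfur dioxide from a sultine to a diene. The reactant is a six-membered ring of S5, C8, C9, C1, C2 and O3, closed by the bond between O3 and S5. Sulfur S5 carries three bonds: one to the methylene carbon C8, one to the ring oxygen O3, and a double bond to a further oxygen outside the ring. That oxygen bears no label, and it stays on sulfur from one side of the reaction to the other. C8 has two hydrogens and no other substituent. C9 and C1 carry one hydrogen each, and the ring's one carbon-carbon double bond lies between them. C2 carries one hydrogen, the ring oxygen O3, the alkene carbon C1 and an aryl group: a phenyl ring with fluorine on the carbon next to the one bonded to C2. The drawing specifies the configuration at S5 and at C2.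

Cutting C8-S5 and C2-O3 opens the ring at two places and gives two molecules. S5 and O3 leave with the unlabelled oxygen as sulfur dioxide, and O3-S5 rises to a double bond. The four carbons C8, C9, C1 and C2 remain a connected chain, and their bonds are rearranged. C8-C9 rises to a double bond. C1-C2 rises to a double bond. C9-C1 drops to a single bond. The ring's central double bond thus gives way to two double bonds at the ends of the chain, and the product is a diene with a methylene end at C8 and the fluorophenyl group on C2. As drawn, the aryl group and C9 stand cis across the C1-C2 double bond. Neither S5 nor C2 remains a stereocentre in the products. The reacting atoms S5, C8, C9, C1, C2 and O3 form a ring of six atoms at the transition state, and its shape is exo. A bond's progress is the share made of its change in Wiberg bond order from end to end of the path; the energies, electronic, in the gas phase, at B3LYP-D3(BJ)/def2-SVP, count from the minimum at the reactant end of the path. The barrier comes to 20.3 kcal/mol, the reaction energy to +6.8 kcal/mol. The saddle point in numbers: C8-S5 2.22 Å (bond order 0.47) and C2-O3 1.98 Å (bond order 0.39). 53%: so far, on the mean, the two breaking bonds have come at the saddle point; over 134 steps of the class, computed alike, the median is 55%, and the middle eight tenths run from 52% to 57%: this step lies at the lower edge of that span, within a point of its end. Up to a reaction energy of +6.8 kcal/mol, their median, these steps make up the less uphill half, with saddle points at a median of 54%; the other half at 56%: in this class the bonds have come less far at the saddle points of the less uphill steps; this step is of the less uphill half. Three classes, computed alike and ordered by their median reaction energies, each with that median and, behind it, the median of how far the bonds have come at its saddle points: a 1,3-dipolar cycloaddition of a nitrile oxide to a thiocarbonyl group, 68 steps: -35.1 kcal/mol, 23%; a Wolff rearrangement, 104 steps: -23.2 kcal/mol, 40%; this step's class, 134 steps: +6.8 kcal/mol, 55%. Within 3 points of the median of this step's class: there lie eight of ten or more of its steps, and so much a next step of the class has to allow for; less far the less uphill that next step is. At the more reliable ωB97M-V/def2-TZVP the median reaction energy for the 1,3-dipolar cycloaddition of a nitrile oxide to a thiocarbonyl group would be about -45 kcal/mol in place of -35.1 kcal/mol. At ωB97M-V/def2-TZVP the median reaction energy for the Wolff rearrangement would be about -33 kcal/mol in place of -23.2 kcal/mol.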